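What did the forecaster have to go on? It had the drawn structures, the list of bonds that change, and the setting of the calculation. It had no length, no bond order and no energy.

What do the structures show? The reactant is `[H]/N=[C:2](\N)[CH2:5]/[C:6](=N/[H])[C:9](C)=O`. An amidine carbon, C2, is bonded to the methylene carbon C5. C5 is bonded to the imine carbon C6, and C6 carries the acetyl carbon C9. The products are `N=[C:6]=[CH2:5]` and `[H]/N=[C:2](\N)[C:9](C)=O`. Between the two pictures C5-C2 breaks, C9-C6 breaks and C9-C2 forms. In the product C9 is bonded to C2, and C5 and C6 stay joined in the small fragment. The four reacting atoms, C2, C5, C6 and C9, form a ring of four atoms at the transition state.

How high did the forecaster think the barrier would be? The forecaster reasoned that an exchange of sigma bonds among four closed-shell carbon atoms would be electronically unfavourable, so it expected a high barrier. It thought that three features could bring the barrier down somewhat. The forecaster pictured the acetyl group as a good migrating group because its carbonyl pi system could take up electron density. It assumed that the conjugated amidine carbon would stabilise developing charge. It reasoned that the imine at C6 would develop smoothly into the cumulene.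

What lengths did it expect at the transition state? The forecaster argued that the bonds being broken should look like the products. It therefore expected C9-C6 to be stretched well beyond a normal single bond. For C9-C2 the forecaster reasoned that the small ring would force the two carbons close, so that this bond should be partly formed.

Where did it place the transition state? The forecaster pictured the acetyl group as largely detached from C6, with C5-C2 also expected to be lengthened, and it judged the transition state to be late.

The RGD1 data set reports no path followed from this saddle point at a DFT level; it assigned the saddle point to this reaction with a trained classifier. The saddle point and the energies are the set's: electronic energies at B3LYP-D3/TZVP in the gas phase, each side as the set optimised it, each molecule on its own. Ours, at B3LYP-D3(BJ)/def2-SVP on the set's geometries, are the bond orders (Wiberg, IAO basis) and the IAO charges.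

How long is the new bond at the saddle point? The optimised structure has C9-C2 measuring 1.84 Å at the transition state, with a C9-C2 bond order of 0.56. On this distance: the forecast of 2.00 Å for C9-C2 is 0.16 Å longer than the calculated value.

What about the bond that holds the acetyl carbon to C6? Here the geometry shows C9-C6 measuring 1.62 Å and a C9-C6 bond order of 0.72. The forecast of 2.20 Å for C9-C6 is 0.58 Å longer than the calculated value.

And the third bond of the ring? For the link between the methylene and amidine carbons the calculation finds C5-C2 measuring 2.21 Å, along with a C5-C2 bond order of 0.26. Set against the bond opposite it in the ring, C9-C6 at the transition state, 1.62 Å, is shorter than C5-C2, 2.21 Å. The bond that stays in the small fragment shows a C5-C6 bond order of 1.14 at the transition state.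

How far has each bond come? In shares of the change in bond order, C9-C2 has made 60% of its change in bond order, and C5-C2 has made 73% of its change in bond order. For the acetyl carbon's old bond, C9-C6 has made 24% of its change in bond order. At the transition state, C9-C2 is further along than C9-C6, and C5-C2 is further along than C9-C6 at the transition state. Over the ring, the three forming and breaking bonds have made 53% of their change in bond order on average at the transition state, and the spread among them is expressed by a synchronicity of 0.73 at the transition state. As to the place of the saddle point between the two sides, the blind forecast that the transition state would be late does not hold: the saddle point is central.

How do the two sides compare in energy? The data set's energies yield a reaction energy that comes to 28.5 kcal/mol. The back reaction faces a reverse barrier above the separate products that comes to 70.3 kcal/mol.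

How high is the saddle point, then? In the forward direction the computed result is a barrier above the reactant that comes to 98.7 kcal/mol. Concerning this height, the blind forecast of 90.0 kcal/mol for the barrier lies 8.7 kcal/mol under the calculated value.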